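`CC(=O)/[CH:5]=[N+:6](/C)[O-:9].CC/[CH:2]=[CH:4]/C`

Start with the ring of five reacting atoms: C5, N6 and O9 come from one partner, C2 and C4 from the other. The reaction as drawn is `CC(=O)/[CH:5]=[N+:6](/C)[O-:9].CC/[CH:2]=[CH:4]/C>>CC[C@@H:2]1[C@@H:5](C(C)=O)[N:6](C)[O:9][C@H:4]1C`. The step drawn here, read from left to right, is a 1,3-dipolar cycloaddition of a nitrone to an alkene.

Reading the left side: C5 carries a hydrogen and the carbonyl group, and it is double-bonded to N6. N6 also carries a methyl group and O9, with a formal plus charge on N6 and a formal minus charge on O9. In the second molecule, C2 and C4 share the double bond; C2 carries an ethyl group and C4 a methyl group.

Now the right side. C5-C2 and O9-C4 are the new bonds. C5-N6 drops to a single bond, and C2-C4 drops to a single bond. The drawing has N6 and O9 joined by a single bond on both sides. The product is a five-membered ring with a nitrogen and an oxygen side by side and no formal charges. Walking round it: C2 to C5, C5 to N6, N6 to O9, O9 to C4, and C4 back to C2. C5 keeps the carbonyl group, N6 its methyl group, C2 its ethyl group and C4 its methyl group. C2, C4 and C5 are drawn as stereocentres.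

The transition state on this path is exo, with methyl as the reference group on the alkene, and s-trans at the carbonyl group on C5.

For the numbers, here the level is B3LYP-D3(BJ)/def2-SVP in the gas phase, energies are told in electronic energy and a barrier is measured from the complex of the two partners, save where something else is named. Also, bond orders are Wiberg bond orders in the IAO basis. The path runs in one stage.

The atoms to watch on the climb are C5, C2, O9 and C4. 24% of the way along the stretch of the path in which the bonds change, the electronic energy at B3LYP-D3(BJ)/def2-SVP in the gas phase lies 12.3 kcal/mol above the complex of the two partners; C5-C2 measures 2.50 Å (bond order 0.12), O9-C4 measures 2.36 Å (0.13).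

Where does the transition state lie? The transition state is reached at 50% of the stretch of the path in which the bonds change.

How high is the barrier? It comes out as a barrier of 17.5 kcal/mol at B3LYP-D3(BJ)/def2-SVP in the gas phase, in electronic energy, above the complex of the two partners. Beside it stands a barrier of 19.7 kcal/mol at ωB97M-V/def2-TZVP//B3LYP-D3(BJ)/def2-SVP in the gas phase, in electronic energy, above the complex of the two partners.

How far have the two forming bonds come at that point? At the transition state the two forming bonds stand, on average, at 39% of their change in bond order; under 40% counts as early and over 60% as late, so it is early; the per cent of the stretch measures something else, the place on the way.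

Next, C5-C2 and O9-C4 once more. 98% of the way along the stretch of the path in which the bonds change, the electronic energy at B3LYP-D3(BJ)/def2-SVP in the gas phase lies 11.2 kcal/mol below the complex of the two partners; C5-C2 measures 1.62 Å (bond order 0.91), O9-C4 measures 1.56 Å (0.86). At 98% of that stretch the path is not yet at its end: the energy there lies 9.5 kcal/mol above the minimum at the product end of the path. For the whole step the calculation gives a -20.7 kcal/mol reaction energy at B3LYP-D3(BJ)/def2-SVP in the gas phase, in electronic energy, between the minima at the two ends of the path.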